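Let us start with what is drawn on the board. The reactant is `C/N=C(/C)NC(=O)O`, with labels `C/[N:7]=[C:8](/C)N[C:3](=O)[OH:2]`. N7 is an imine nitrogen carrying a methyl group, and it is doubly bonded to C8. C8 carries a methyl group of its own and an amine nitrogen with one hydrogen. That nitrogen links C8 to C3, the carbon of a carbamic acid group, which holds a carbonyl oxygen and the hydroxyl oxygen O2. The product is `C[N:7]([OH:2])[C:8]1(C)N[C:3]1=O`, a three-membered ring made of C8, the linking nitrogen and C3, with the carbonyl oxygen kept on C3.

Now we read off the changes. C3-C8 forms, and that closes the ring. C3-O2 breaks. O2-N7 forms, so the hydroxyl group ends up on the nitrogen. C8-N7 drops to a single bond. The four reacting atoms C3, O2, N7 and C8 make a ring of four atoms at the transition state.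

What would one expect from the structures alone? The forecaster reasoned that the small ring with its carbonyl group would be costly to build. It reasoned that the hydroxyl group would have no good way to depart, and that the new bond to nitrogen would give little back. The forecaster concluded that the product should lie well above the reactant, so the barrier should be very high and the transition state should be late. On the sequence, the forecaster argued that the oxygen would have to swing a long way to reach N7. It expected C3-O2 to change before O2-N7, and it expected the path to run in two stages through its single transition state.

Before we walk the path we fix our conventions: barriers are counted from the minimum at the reactant end of the path; unless something else is named they are given in electronic energy, in the gas phase, at B3LYP-D3(BJ)/def2-SVP. Likewise, bond orders are Wiberg bond orders in the IAO basis.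

We begin at the reactant end of the stretch and look at where the four ring atoms stand. The calculation gives that at 2% of the stretch of the path in which the bonds change the electronic energy at B3LYP-D3(BJ)/def2-SVP in the gas phase is 59.1 kcal/mol above the minimum at the reactant end of the path, with C3-C8 at 1.95 Å (bond order 0.09), O2-N7 at 2.25 Å (0.01), C3-O2 at 1.42 Å (0.99).

Next we go to the middle of the stretch and look at the same three contacts. There the calculation gives that at 50% of that stretch the energy is 122.5 kcal/mol, with C3-C8 at 1.62 Å (bond order 0.55), O2-N7 at 1.93 Å (0.36), C3-O2 at 1.73 Å (0.58).

Where does the top of the path lie? According to the calculation, the transition state lies at 58% of the stretch of the path in which the bonds change. On the position: the blind forecast that the transition state would be late holds: judged by how far the bond changes have come, the transition state is late.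

How high is that top? For the climb the calculation gives a barrier of 124.5 kcal/mol in electronic energy above the minimum at the reactant end of the path at B3LYP-D3(BJ)/def2-SVP in the gas phase. The second functional, on the same geometry, gives a barrier of 126.9 kcal/mol in electronic energy above the minimum at the reactant end of the path at ωB97M-V/def2-TZVP//B3LYP-D3(BJ)/def2-SVP in the gas phase. On the height: the blind forecast of 70.0 kcal/mol for the barrier in electronic energy above the minimum at the reactant end of the path at B3LYP-D3(BJ)/def2-SVP in the gas phase came out 54.5 kcal/mol too low.

How far has each bond come at the top? In the calculation, C3-C8 is further along than C3-O2 at the transition state, and at the transition state, C3-O2 and O2-N7 are about equally far along.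

What remains are the sequence and the form of the path. On the sequence: the blind forecast that C3-O2 would change before O2-N7 along the path has the numbers leaning in its favour: the bond orders at the middle of the stretch put C3-O2 slightly ahead, though not by enough on every measure for a firm call. On the form of the path: the forecast that the path would run in two stages does not hold: the path has a single stage.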